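In `C/[CH:1]=[CH:3]/[CH:9]=[CH:8]/Cl.c1cncc(C[CH:6]=[O:5])c1>>C[C@H:1]1[CH:3]=[CH:9][C@@H:8](Cl)[C@@H:6](Cc2cccnc2)[O:5]1`, a methyl group sits on C1 and a chlorine on C8, the two ends of the diene chain; C6 is the aldehyde carbon, double-bonded to O5 and bonded to a methylene group that carries a pyridine ring. C8-C6 and C1-O5 form, and a ring of six atoms closes. C9-C3 rises to a double bond, while C8-C9, C3-C1 and C6-O5 drop to single bonds. As drawn, from left to right, this step is a hetero-Diels-Alder reaction of a diene with a heterodienophile.

The forecaster thought that the methyl group would donate mildly. The forecaster reasoned that the chlorine would dampen the nucleophilicity of the diene by inductive withdrawal. It judged the aldehyde to be an ordinary aliphatic one, with no conjugating or electron-withdrawing group directly on its carbonyl. The forecaster concluded that this step should be slow without a catalyst. For the energy of reaction, the forecaster argued that the carbon-oxygen pi bond would cost more to break than a carbon-carbon pi bond. It expected the release to stay short of that of an all-carbon case. The forecaster still expected a net release from the two new sigma bonds.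

Unless the sentence names something else, read every energy as electronic energy at ωB97M-V/def2-TZVP on geometries from B3LYP-D3(BJ)/def2-SVP in the gas phase and every barrier as measured from the separated molecules. The transition state is endo, and its reacting atoms form a ring of six atoms. The calculation finds a 19.3 kcal/mol barrier at ωB97M-V/def2-TZVP//B3LYP-D3(BJ)/def2-SVP in the gas phase, in electronic energy, above the separated molecules. The blind forecast of 30.0 kcal/mol for the barrier in electronic energy above the separated molecules at ωB97M-V/def2-TZVP//B3LYP-D3(BJ)/def2-SVP in the gas phase proved 10.7 kcal/mol too high.

The kind of energy comes next. Zero-point energy brings a 21.6 kcal/mol barrier at ωB97M-V/def2-TZVP//B3LYP-D3(BJ)/def2-SVP in the gas phase, in electronic energy with zero-point energy, above the separated molecules. Enthalpy brings a 20.6 kcal/mol barrier at ωB97M-V/def2-TZVP//B3LYP-D3(BJ)/def2-SVP in the gas phase, in enthalpy, above the separated molecules. For free energy, the harmonic treatment yields a 35.9 kcal/mol barrier at ωB97M-V/def2-TZVP//B3LYP-D3(BJ)/def2-SVP in the gas phase, in free energy (harmonic, 1 atm), above the separated molecules. The treatment of low modes after Grimme gives each vibration an entropy between that of a harmonic oscillator and that of a free rotor, closer to the rotor the softer the vibration, and it leaves zero-point energy and enthalpy harmonic. That treatment yields a 36.6 kcal/mol barrier at ωB97M-V/def2-TZVP//B3LYP-D3(BJ)/def2-SVP in the gas phase, in free energy (low modes after Grimme, 1 atm), above the separated molecules. A change of standard state then gives a 34.0 kcal/mol barrier at ωB97M-V/def2-TZVP//B3LYP-D3(BJ)/def2-SVP in the gas phase, in free energy (harmonic, 1 M), above the separated molecules. With the low modes treated in the same way, the figure is a 34.7 kcal/mol barrier at ωB97M-V/def2-TZVP//B3LYP-D3(BJ)/def2-SVP in the gas phase, in free energy (low modes after Grimme, 1 M), above the separated molecules.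

The count can also start elsewhere, at the complex that the two molecules form. From this zero the calculation has a 25.0 kcal/mol barrier at ωB97M-V/def2-TZVP//B3LYP-D3(BJ)/def2-SVP in the gas phase, in electronic energy, above the complex of the two partners. The same zero carries a 28.5 kcal/mol barrier at ωB97M-V/def2-TZVP//B3LYP-D3(BJ)/def2-SVP in the gas phase, in free energy (low modes after Grimme, 1 atm), above the complex of the two partners.

The step ends in a product. The path has a -18.0 kcal/mol reaction energy at ωB97M-V/def2-TZVP//B3LYP-D3(BJ)/def2-SVP in the gas phase, in electronic energy, between the minima at the two ends of the path. The same path has a -15.0 kcal/mol reaction energy at B3LYP-D3(BJ)/def2-SVP in the gas phase, in electronic energy, between the minima at the two ends of the path. The two sides have a -30.6 kcal/mol reaction energy at ωB97M-V/def2-TZVP//B3LYP-D3(BJ)/def2-SVP in the gas phase, in electronic energy, between the separate, relaxed molecules of the two sides. The blind forecast of -17.0 kcal/mol for the reaction energy in electronic energy between the separate, relaxed molecules of the two sides at ωB97M-V/def2-TZVP//B3LYP-D3(BJ)/def2-SVP in the gas phase proved 13.6 kcal/mol too high.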